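In the ketone `CC(=O)OC[C:1](=[O:7])C1CC1`, the carbonyl carbon C1 bears a cyclopropyl group and a methylene group, and the oxygen on that methylene belongs to an acetate ester. Its partner is ammonia borane, `[BH3-:6][NH3+:5]`, drawn with a formal negative charge on boron B6 and a formal positive charge on nitrogen N5, each of these atoms bearing three hydrogens. As drawn, the reaction is `[BH3-:6][NH3+:5].CC(=O)OC[C:1](C1CC1)=[O:7]>>[BH2:6][NH2:5].CC(=O)OC[C@@H:1](C1CC1)[OH:7]`.

As drawn, from left to right, this step is a transfer of two hydrogens from an amine borane to a carbonyl group.

Two bonds are new on the product side, H6-C1 and H5-O7, and two are lost, B6-H6 and H5-N5: H6 passes from B6 to C1, and H5 passes from N5 to O7. C1-O7 drops to a single bond. The organic product is the alcohol `CC(=O)OC[C@H:1]([OH:7])C1CC1`, in which O7 and H5 make up a hydroxyl group. Its carbon C1 carries four different groups, namely the former H6, that hydroxyl group, the cyclopropyl group and the methylene group, and it is drawn with one defined configuration. The other product is the aminoborane `[BH2:6][NH2:5]`, in which B6 and N5 each bear two hydrogens and no formal charge.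

The comparison is of electronic energies in the gas phase; reaction energies are differences between the separate, relaxed molecules of the two sides; both levels are run on one set of geometries, from B3LYP-D3(BJ)/def2-SVP. At M06-2X/def2-TZVP this step's reaction energy is -22.0 kcal/mol; at ωB97M-V/def2-TZVP it is -20.0 kcal/mol: a shift of +2.0 kcal/mol. Among the 296 steps counted for this class, the median shift is +2.3 kcal/mol and eight of ten fall between +2.0 kcal/mol and +2.7 kcal/mol; this step, one of those counted, lies at the lower end of that span. For a further step in this class, add 2.3 kcal/mol to the value at M06-2X/def2-TZVP, and the result estimates its reaction energy at ωB97M-V/def2-TZVP, allowing 0.4 kcal/mol, as far as that span reaches from the median; it is the shift's spread that the margin measures: how near either level comes to the true value is another matter. For this step the rule yields -22.0 kcal/mol plus 2.3 kcal/mol, that is -19.7 kcal/mol; at ωB97M-V/def2-TZVP the calculation gives -20.0 kcal/mol, 0.3 kcal/mol away, inside the margin.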